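I draw `N[c:5]1[n:7]o[cH:10][cH:6]1>>N[C:5]1=[CH:6][CH:10]2O[N:7]12`, the first reaction, and `C1[C@H]2O[CH2:2][C@@:1]12[OH:12]>>C1[C@@H](O[CH3:2])[C:1]1=[O:12]`, the second reaction.

I start with the first reaction. What goes in is `N[c:5]1[n:7]o[cH:10][cH:6]1`. It is one molecule, a five-membered ring. I walk round it: C5, N7, an unlabelled oxygen, C10, C6, and back to C5. That is an isoxazole. C5 bears an amino group outside the ring. C10 and C6 each bear one hydrogen. I count the bonds to hydrogen: two in the amino group, one on C10, one on C6. Four.

Now the changes. C10 and N7 are both neighbours of the ring oxygen and have no bond between them at the start. C10-N7 forms. It is the one new bond, and nothing breaks. Three ring bonds shift with it. I write the ring with alternating double bonds, one between C5 and N7 and one between C6 and C10. C10-C6 drops to a single bond. C5-C6 rises to a double bond. C5-N7 drops to a single bond.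

What comes out is `N[C:5]1=[CH:6][CH:10]2O[N:7]12`. The new bond divides the old five-membered ring into two fused rings. One has four members: C5, C6, C10, N7. The other has three: C10, the oxygen, N7. The new bond is the edge they share. The amino group is still on C5, now next to a carbon-carbon double bond. All four bonds to hydrogen are where they were. One molecule in, one molecule out.

All barriers here stand at ωB97M-V/def2-TZVP on geometries from B3LYP-D3(BJ)/def2-SVP in the gas phase; each barrier is counted from the minimum at the reactant end of the path. Temperature 298.15 K; zero-point and thermal terms from a frequency calculation at B3LYP-D3(BJ)/def2-SVP. The barrier of the first reaction, kind by kind, in kcal/mol: 90.8 (electronic energy), 87.4 (with zero-point energy), 87.8 (enthalpy), 87.1 (free energy, harmonic, 1 atm), 87.1 (free energy, low modes after Grimme, 1 M).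

On to the second reaction. What goes in is `C1[C@H]2O[CH2:2][C@@:1]12[OH:12]`. Again one molecule, this time saturated and bicyclic. C1 is the hub. It bears the hydroxyl group, O12 with H12 on it. It belongs to both rings. The four-membered ring runs C1, C2, an ether oxygen, a carbon with one hydrogen, back to C1. The three-membered ring runs C1, that same carbon, a methylene carbon, back to C1. C2 is a methylene group between C1 and the ether oxygen. Bonds to hydrogen: one in the hydroxyl group, two on C2, one on the ring-fusion carbon, two on the other methylene. Six.

Now the changes. O12-H12 breaks. C2-H12 forms. The hydrogen goes from oxygen to carbon. C1-C2 breaks, and the four-membered ring opens. O12-C1 rises to a double bond. One bond forms and two break. The reacting atoms C1, C2, H12 and O12 form a ring of four at the transition state.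

What comes out is `C1[C@@H](O[CH3:2])[C:1]1=[O:12]`. C2 now carries three hydrogens and is bonded to the ether oxygen alone among heavy atoms: a methoxy group. C1 is a carbonyl carbon. The three-membered ring is kept. The product is a cyclopropanone with a methoxy group on the neighbouring ring carbon. The hydroxyl group is gone. Six bonds to hydrogen still, one of them new.

The second reaction's barrier in kcal/mol: electronic energy 86.2; with zero-point energy 81.3; enthalpy 81.4; free energy (harmonic, 1 atm) 81.2; free energy (low modes after Grimme, 1 M) 81.2. Moving the standard state from 1 atm to 1 M leaves both free-energy barriers as they are: in each reaction one species goes in and one saddle point comes out. What is left of the last step once the standard state is set aside, 0.0 in the first reaction and 0.0 kcal/mol in the second, is the low modes' treatment after Grimme.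

Now I lay the drawings side by side. Alike: each starts from a single ring compound with an oxygen in the ring, and each ends as a single molecule of the same atoms. Each has a three-membered and a four-membered ring somewhere along the way: the first reaction makes such a pair, the second reaction starts with one and opens the four-membered part. Unlike: the first reaction has nitrogen, an amino group and ring double bonds; the second reaction has a hydroxyl group, an ether and only single bonds at the start. The first reaction closes a bond and breaks none. The second reaction breaks two and forms one. In the first reaction every hydrogen keeps its partner. In the second reaction one hydrogen changes partner.

Reading the two lists of bonds against each other, I note that one or more of the bonds that form or break in the second reaction end at a hydrogen atom, in the first reaction none does; both start from one molecule and end as one. For the aminoisoxazole and its cross-ring bond, the first reaction's zero-point step, -3.4 kcal/mol, lies below the first tenth of the 5,257 reactions from one molecule with no hydrogen among the atoms whose bonds form or break: median -1.9, first and last tenth -3.3 and -0.8 kcal/mol. With the hydroxyl hydrogen on its way to the methylene carbon, -4.9 kcal/mol is the second reaction's zero-point step; the 107 reactions from one molecule, where a hydrogen goes from oxygen to carbon, have a median of -4.3, with the first tenth at -5.5 and the last at -3.0 kcal/mol: it lies between the two tenths. Side by side, ring closure and hydrogen shift: zero-point energy shifts the second reaction's barrier by -4.9 and the first reaction's by -3.4 kcal/mol; 1.5 kcal/mol lies between the two steps, and the lower one is the second reaction's. Counting bonds to hydrogen off the drawings gives four in the aminoisoxazole and six in the bicyclic alcohol, and the first reaction has four modes above 2,500 cm-1 in the reactant and four at the saddle point; the second has six and five; in both the first count equals the number of bonds to hydrogen atoms. Hydrogen stretches on one side, everything else on the other: the modes above 2,500 cm-1 move the first reaction's barrier by -0.1 and the second's by -5.4 kcal/mol: the second reaction's part is the lower by 5.3 kcal/mol; all other modes together move the first's by -3.3 and the second's by +0.5 kcal/mol. Pairing a hydrogen shift with a heavy-atom rearrangement, I find that the zero-point step is the lower where a hydrogen is among the atoms whose bonds form or break, as in 79 of 100 pairs of this kind. The modes above 2,500 cm-1 are the stretches of the bonds to hydrogen; in the second reaction the hydrogen whose bond breaks has no such stretch at the saddle point, and that stretch's zero-point energy comes off the barrier. Finally, aminoisoxazole against bicyclic alcohol: in electronic energy the first reaction's barrier is the higher by 4.6 kcal/mol, in free energy (low modes after Grimme, 1 M) by 5.9 kcal/mol: the gap has grown by 1.3 kcal/mol.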